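Start at the reactant end of the path, with the two molecules as they are drawn and every bond in its old place. Here is the whole reaction on one line: `C=C/[CH:9]=[N+:6](/C)[O-:2].C[C:1](CO)=[CH2:4]>>C=C[C@@H:9]1[N:6](C)[O:2][CH2:4][C@:1]1(C)CO`.

The step drawn here, read from left to right, is a 1,3-dipolar cycloaddition of a nitrone to an alkene.

Take the left-hand molecule. C9 is doubly bonded to N6, N6 carries a methyl group and the formal positive charge, and O2 sits on N6 with the formal negative charge. C9 also carries a vinyl group. The right-hand molecule is an alkene with a methylene end at C4. Its other alkene carbon, C1, holds a methyl group and a hydroxymethyl group.

What has to change can be read off the drawing. C9-C1 is a new bond and O2-C4 is a new bond. C9-N6 drops to a single bond, and C1-C4 drops to a single bond. The product ring has five atoms: C9, N6, O2, C4 and C1. In that ring C9 keeps its vinyl group, N6 keeps its methyl group, and C1 ends up with four carbon neighbours, the hydroxymethyl group among them. The transition state on this path is endo, with methyl as the reference group.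

Now the numbers for this path. Unless something else is named, an energy here is an electronic energy at B3LYP-D3(BJ)/def2-SVP in the gas phase and a barrier is counted from the complex of the two partners. By bond order is meant the Wiberg bond order in the IAO basis. The atoms to look at are C9 and C1, and O2 and C4, the two pairs that end up bonded.

Reading those two pairs on the path, at 1% of the stretch of the path in which the bonds change, the electronic energy at B3LYP-D3(BJ)/def2-SVP in the gas phase is 7.5 kcal/mol above the complex of the two partners, with C9-C1 at 2.77 Å (bond order 0.04), O2-C4 at 2.46 Å (0.07).

How high is the climb? The calculation finds a barrier of 21.4 kcal/mol in electronic energy above the complex of the two partners at B3LYP-D3(BJ)/def2-SVP in the gas phase. Right beside it stands a barrier of 24.1 kcal/mol in electronic energy above the complex of the two partners at ωB97M-V/def2-TZVP//B3LYP-D3(BJ)/def2-SVP in the gas phase.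

Where does the transition state lie? The transition state is reached at 53% of the stretch of the path in which the bonds change.

How far have the two new bonds come there? At the transition state the two forming bonds stand, on average, at 44% of their change in bond order; under 40% counts as early and over 60% as late, so it is central; the per cent of the stretch measures something else, the place on the way.

Along the path the bonds change in one stage.

Look again at C9-C1 and O2-C4: at 49% of the stretch of the path in which the bonds change, the electronic energy at B3LYP-D3(BJ)/def2-SVP in the gas phase is 21.3 kcal/mol above the complex of the two partners, with C9-C1 at 2.24 Å (bond order 0.34), O2-C4 at 2.01 Å (0.40).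

The point at 49% of that stretch is not the path's end: its energy stands 36.5 kcal/mol above the minimum at the product end of the path.

For the whole step the calculation gives a reaction energy that comes to -15.2 kcal/mol in electronic energy between the minima at the two ends of the path at B3LYP-D3(BJ)/def2-SVP in the gas phase.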